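`C[N+:8](C)([O-:3])[CH2:4]/[CH:6]=[CH:2]/c1ccc(C#N)cc1>>C[N:8](C)[O:3][C@@H:2](c1ccc(C#N)cc1)[CH:6]=[CH2:4]`

`C[N+:8](C)([O-:3])[CH2:4]/[CH:6]=[CH:2]/C1CC1>>C[N:8](C)[O:3][C@@H:2](C1CC1)[CH:6]=[CH2:4]`

One class holds both reactions shown: taken from left to right as drawn, either one is a [2,3]-Meisenheimer rearrangement of an allylic amine oxide.

Common to the 4-cyanophenyl member and the cyclopropyl member is the whole labelled chain of reacting atoms. On the left-hand side of each stands an amine oxide: N8 bears two methyl groups, O3 and the methylene carbon C4, with a formal positive charge on N8 and a formal negative charge on O3. C4 is joined to C6, and C6 is double-bonded to C2. On the right-hand side of each stands a molecule without formal charges: N8 bears the two methyl groups and O3, O3 is joined to C2, and C2 bears a vinyl group made up of C6 and the terminal carbon C4.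

Between the two sides, C2-O3 forms and C4-N8 breaks. C6-C4 rises to a double bond, and C2-C6 drops to a single bond. C2 is a stereocentre on the right-hand side.

The one group that is changed sits on C2 on both sides, and C2 is itself an atom whose bonds change. In the 4-cyanophenyl member it is a benzene ring joined to C2 through one ring carbon, with the cyano group at the para position, further off from the reacting atoms. In the cyclopropyl member it is a three-membered carbon ring, likewise joined to C2 through one ring carbon.

Right-hand side less left-hand side, taken between the reactant and the product, each at its lowest located minimum: that is either member's reaction energy; a difference of 1.0 kcal/mol or less is too close to call; above that, the lower reaction energy is the more negative or less positive one; the four numbers rest on the structures optimised in the gas phase; neither the kind of energy nor the level changes: each number is an electronic reaction energy at B3LYP-D3(BJ)/def2-SVP.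

In the gas phase the 4-cyanophenyl member shows a reaction energy of -11.5 kcal/mol, the cyclopropyl member one of -14.2 kcal/mol; the cyclopropyl member's reaction energy is the lower of the two, by 2.7 kcal/mol.

The reaction energies in a conductor-like polarizable continuum model of toluene are -6.9 kcal/mol (the 4-cyanophenyl member) and -10.7 kcal/mol (the cyclopropyl member); the difference comes to 3.8 kcal/mol, and the lower value belongs to the cyclopropyl member.

The difference, the cyclopropyl member's reaction energy less the 4-cyanophenyl member's, is itself a reaction energy: that of a formal exchange, the cyclopropyl member's reaction run forwards and the 4-cyanophenyl member's run backwards.

Putting the conductor-like model of toluene in place of the gas phase shifts the 4-cyanophenyl member's reaction energy by +4.6 kcal/mol and the cyclopropyl member's by +3.5 kcal/mol; with its sign, the difference is -2.7 kcal/mol before and -3.8 kcal/mol after the change, 1.1 kcal/mol apart.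

For this class the count runs over 128 pairs, which draw on 81 reactions: the median shift of a reaction energy is 3.6 kcal/mol in size, the median change of a difference 0.4 kcal/mol; eight in ten differences change by 0.7 kcal/mol or less; 81 pairs can be ranked in the gas phase, and in the conductor-like model of toluene the ranking is unchanged in 77, reversed in none and lost, as too close, in 4; this pair was itself counted for the class.

If a pair is a new one of this class, take the difference as it stands in the gas phase and use that value in the conductor-like model of toluene: eight pairs out of ten stay within 0.7 kcal/mol; in 77 of the 81 ranked pairs the lower member stays the same; one reaction energy alone shifts by 3.6 kcal/mol in the median, at least double the 0.4 kcal/mol of a difference; whether the continuum model is right in itself, these counts do not say.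

This pair's own difference changes by 1.1 kcal/mol between the two settings, outside the rule's 0.7 kcal/mol; the cyclopropyl member stays the lower member, in the gas phase and in the conductor-like model of toluene.

How often such an estimate holds was counted on some computed cases of the class; for further cases it may hold less often.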